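Which bonds change in the step `Cc1c(CN(c2cc(F)c(cc2)C(=O)NCc2scnc2)C[C:9]#[CH:4])cc2c(O)nc(C)nc2c1.C1CCC([N:8]=[N+:1]=[N-:5])CC1>>C1(CCCCC1)[n:8]1[cH:4][c:9](CN(Cc2c(C)cc3nc(C)nc(c3c2)O)c2cc(c(C(=O)NCc3cncs3)cc2)F)[n:5][n:1]1`, what does its transition state look like, and how high is its barrier?

C4-N8 and C9-N5 are the new bonds: the terminal alkyne carbon C4 joins the azide nitrogen N8, which bears the cyclohexyl ring, and the inner alkyne carbon C9 joins the terminal azide nitrogen N5. C4-C9 is drawn as a triple bond in the substrate, and N8-N1 and N1-N5 are drawn as double bonds in the cyclohexyl azide; in the product all three are bonds of the triazole ring. The reaction is a cycloaddition of an azide to a terminal alkyne that gives the 1,4-triazole. The product has a new five-membered ring.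

Next come the groups on the reacting atoms. Which of them stand on those atoms themselves, and which stand further off? C4 bears one hydrogen and nothing else. C9 bears a methylene group, and that group links it to an amine nitrogen with a fluorinated benzene ring and a second methylene group on it. The second methylene group joins the amine nitrogen to a fused bicyclic ring system with two ring nitrogens, a hydroxyl group and two methyl groups. The benzene ring also bears an amide group, whose nitrogen carries a methylene group joined to a five-membered ring with sulfur and nitrogen in it. N8 bears the cyclohexyl ring, while N1 and N5 bear no substituent; as drawn, N1 has the positive formal charge and N5 the negative one. The energies and coordinates are those of OrbMol v2 (a neural network potential). The potential imitates ωB97M-V/def2-TZVPD. Geometries and energies both carry a correction from a small network taught on related steps at the potential's target DFT level.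

How far apart are the reacting atoms at the transition state? C4-N8 at the transition state, 2.12 Å, and C9-N5, 2.15 Å, are about the same. In the product, the ring has C4-N8 measuring 1.35 Å in the path's last minimum and C9-N5 measuring 1.35 Å at the product end.

That leaves the energies. Counting starts at the separate molecules, with gas-phase electronic energy. How high does the barrier lie? The step has a 12.9 kcal/mol barrier. And where does the step end? The calculation arrives at an energy change of -79.1 kcal/mol between the separated, relaxed molecules of the two sides. One initial conformer underlies the barrier.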